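`[H]/N=[C:2]1/[O:1][CH2:4][CH2:5]1`

Two bonds have to go: C5-C2 breaks and C4-O1 breaks. That is what I read off `[H]/N=[C:2]1/[O:1][CH2:4][CH2:5]1>>[CH2:4]=[CH2:5].N=[C:2]=[O:1]`. The starting molecule `[H]/N=[C:2]1/[O:1][CH2:4][CH2:5]1` is a small ring. O1 is joined to C2 and to C4. C5 is joined to C4 and to C2. C2 also carries the imine nitrogen outside the ring.

Now I cut. C4 and C5 stay joined and leave as `[CH2:4]=[CH2:5]`. C4-C5 rises to a double bond. C2 keeps O1 and its nitrogen and leaves as `N=[C:2]=[O:1]`. C2-O1 rises to a double bond. Nothing new forms between the two fragments. One molecule goes in, two come out.

At the saddle point the reacting atoms form a ring of four atoms: O1, C2, C5 and C4. I accept that and move on.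

The saddle point and the minima on both sides of it were optimised at B3LYP-D3(BJ)/def2-SVP. Any other level is a single point on those structures. I fix the convention now: what follows is electronic energy at B3LYP-D3(BJ)/def2-SVP in the gas phase wherever nothing else is named, with each barrier counted from the minimum at the reactant end of the path.

My questions are plain. How high is the climb at the geometry's own level? What does the dispersion term do to it? What does the other level give for this saddle point?

I start at home. For the ring opening the calculation gives a barrier in electronic energy above the minimum at the reactant end of the path at B3LYP-D3(BJ)/def2-SVP in the gas phase that comes to 48.9 kcal/mol.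

Next I leave the dispersion term out. On the same structures I find a barrier in electronic energy above the minimum at the reactant end of the path at B3LYP/def2-SVP//B3LYP-D3(BJ)/def2-SVP in the gas phase that comes to 49.4 kcal/mol.

Then the third level. Here the single points yield a barrier in electronic energy above the minimum at the reactant end of the path at ωB97M-V/def2-TZVP//B3LYP-D3(BJ)/def2-SVP in the gas phase that comes to 53.5 kcal/mol.

The reaction energies come next, in the same order of levels. At home the step has a reaction energy of -8.9 kcal/mol in electronic energy between the minima at the two ends of the path at B3LYP-D3(BJ)/def2-SVP in the gas phase. With the dispersion term left out it has a reaction energy of -10.1 kcal/mol in electronic energy between the minima at the two ends of the path at B3LYP/def2-SVP//B3LYP-D3(BJ)/def2-SVP in the gas phase. The third level assigns it a reaction energy of -6.2 kcal/mol in electronic energy between the minima at the two ends of the path at ωB97M-V/def2-TZVP//B3LYP-D3(BJ)/def2-SVP in the gas phase.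

Now the shifts in the barrier. As for dispersion, at B3LYP-D3(BJ)/def2-SVP, in electronic energy, the D3(BJ) dispersion term moves the barrier, counted from the minimum at the reactant end of the path, by 0.6 kcal/mol, which counts as about the same. As for the third level, set against B3LYP-D3(BJ)/def2-SVP, ωB97M-V/def2-TZVP//B3LYP-D3(BJ)/def2-SVP raises the barrier, counted from the minimum at the reactant end of the path, by 4.6 kcal/mol, both in electronic energy in the gas phase.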